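In `COC(=O)OC[CH2:5][C:2](=O)[N:6]=[N+:3]=[N-:1]>>COC(=O)OC[CH2:5][N:6]=[C:2]=O.[N:3]#[N:1]`, the carbonyl carbon C2 of the reactant bears three groups as drawn: its carbonyl oxygen, the methylene carbon C5 and the azide chain through N6. As drawn, from left to right, this step is a Curtius rearrangement. The reactant `COC(=O)OC[CH2:5][C:2](=O)[N:6]=[N+:3]=[N-:1]` is an acyl azide. Its azide unit is an unbranched chain of three nitrogen atoms: N6 is bonded to C2 and carries no formal charge, N3 carries a formal positive charge, and the terminal N1 carries a formal negative charge. N6-N3 and N3-N1 are drawn as double bonds, and C2-N6 as a single bond. Beyond C5 stands a second methylene carbon, which bears the oxygen of a methyl carbonate group. That group has no labelled atom, and none of its bonds changes. The carbonyl oxygen on C2 also keeps its double bond in the drawn product. Two bonds break in this step: C5-C2 and N6-N3. One new bond forms, C5-N6, so the carbon chain passes from C2 to N6 in the same step. C2-N6 rises to a double bond, and N3-N1 rises to a triple bond. The products are `COC(=O)OC[CH2:5][N:6]=[C:2]=O` and `[N:3]#[N:1]`. The first is an isocyanate, in which N6 bears C5 and C2 stands between two double bonds, one to N6 and one to oxygen. The second is dinitrogen, formed from N3 and N1 as a separate molecule. Counted from the reactant at its lowest located minimum: electronic energies, gas phase, geometries from B3LYP-D3(BJ)/def2-SVP throughout. The barrier of this step: 37.3 kcal/mol at B3LYP-D3(BJ)/def2-SVP; 28.9 kcal/mol at ωB97M-V/def2-TZVP; the move, -8.4 kcal/mol. Over 203 steps of the class, computed alike, that change has a median of -8.0 kcal/mol; its middle eight tenths run from -9.1 kcal/mol to -7.2 kcal/mol: this step lies inside that span. The barrier at B3LYP-D3(BJ)/def2-SVP with the class's median added came within 1.1 kcal/mol of the barrier at ωB97M-V/def2-TZVP in eight of ten or more of these steps: allow for as much on a next step of the class. On this step itself 37.3 kcal/mol with the median added gives 29.3 kcal/mol, 0.4 kcal/mol from the 28.9 kcal/mol at ωB97M-V/def2-TZVP: within that allowance.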